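Student: How high is the barrier when these two molecules close a ring, and what does the transition state look like?

Let us begin with what the forecaster could see and what it could not. It saw the drawn structures, the bonds that change, the method and the medium. It saw no energy, no length and no bond order from the calculation. The whole reaction is `CC(C)(C)[N+:1](=[CH2:8])[O-:9].FC(F)(F)[C:3]#[CH:6]>>CC(C)(C)[N:1]1[CH2:8][CH:6]=[C:3](C(F)(F)F)[O:9]1`. To fix the names, partner A is `[CH2:8]=[N+:1]([O-:9])C(C)(C)C`, which bears N1, C8 and O9, and partner B is `[CH:6]#[C:3]C(F)(F)F`, which bears C3 and C6. As drawn, C8-C6 forms and O9-C3 forms, and these two new bonds close a five-membered ring in the product `CC(C)(C)[N:1]1[CH2:8][CH:6]=[C:3](C(F)(F)F)[O:9]1`. The trifluoromethyl group sits on C3, C6 carries a hydrogen, and the tert-butyl group sits on N1.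

From these structures the forecaster reasoned that the trifluoromethyl group would pull electron density out of the triple bond. It reasoned that the terminal carbon would then be the more electrophilic end of the alkyne. It expected the main interaction to be donation from the nitrone into the empty orbital of the alkyne. The contact between the nitrone carbon and the terminal carbon should therefore be the tighter one at the saddle point, in the forecaster's view. The oxygen end was expected to engage more slowly, since the forecaster thought its partner carbon less electrophilic and the oxygen more electronegative. The distance from oxygen to carbon should thus be the longer of the two. On the barrier, the forecaster argued that the trifluoromethyl group and the unsubstituted nitrone carbon should ease the addition. It thought that the tert-butyl group and the placing of oxygen on the substituted carbon would add some cost. For the position of the saddle point, the forecaster pictured new bonds still long, an alkyne already bent and a dipole pyramidalising, and it concluded that the geometry would lie between the two ends, that is, central.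

Now to the calculation, geometry first. At the saddle point the reacting atoms form a ring of five atoms, and the path has a single stage. The optimised structure has C8-C6 measuring 2.21 Å at the transition state. On this carbon-carbon distance, the forecast of 2.18 Å for C8-C6 is 0.03 Å shorter than the calculated value and counts as a hit. The second contact comes out as O9-C3 measuring 2.09 Å. The forecast of 2.38 Å for O9-C3 is 0.29 Å longer than the calculated value. The guess that O9-C3 would be the longer of the two distances does not hold: it is the shorter.

The next question is how far the bonding has come at that geometry. A word on definitions: the bond orders are of Wiberg's kind, in the IAO basis and the charges are IAO charges, at B3LYP-D3(BJ)/def2-SVP. By that count, C8-C6 has made 32% of its change in bond order at the transition state, and O9-C3 has made 27% of its change in bond order. Over both, on average the two forming bonds stand at 30% of their change in bond order. As for where the saddle point lies along the path, the blind forecast that the transition state would be central does not hold: the transition state is early. Charge moves between the molecules as well: partner A has given up 0.11 e of charge at the transition state.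

That leaves the energies, and their convention has to be stated once: the level is ωB97M-V/def2-TZVP//B3LYP-D3(BJ)/def2-SVP in the gas phase and the energies are given in electronic energy, unless something else is named; a barrier is counted from the separated molecules. The products end of the reaction shows a reaction energy of -54.6 kcal/mol in electronic energy between the separate, relaxed molecules of the two sides at ωB97M-V/def2-TZVP//B3LYP-D3(BJ)/def2-SVP in the gas phase. At the geometry level the splitting of the climb is this: the 9.7 kcal/mol of electronic energy to distort partner A, the 10.5 kcal/mol of electronic energy to distort partner B and the electronic interaction energy of -17.3 kcal/mol between them add up to the barrier of 2.9 kcal/mol in electronic energy above the separated molecules at B3LYP-D3(BJ)/def2-SVP in the gas phase. With the refined energies the calculation finds an 8.0 kcal/mol barrier in electronic energy above the separated molecules at ωB97M-V/def2-TZVP//B3LYP-D3(BJ)/def2-SVP in the gas phase. For the height of the climb, the blind forecast of 15.0 kcal/mol for the barrier in electronic energy above the separated molecules at ωB97M-V/def2-TZVP//B3LYP-D3(BJ)/def2-SVP in the gas phase lies 7.0 kcal/mol over the calculated value.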